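`C[C@H:7](CC(N)=O)[OH:3]`

Two bonds have to break, C7-H7 and O3-H3, and one new bond, H7-H3, forms. In the same step C7-O3 rises to a double bond. The whole event reads `C[C@H:7](CC(N)=O)[OH:3]>>C[C:7](CC(N)=O)=[O:3].[H][H]`.

What does the reactant offer? In `C[C@@H:7]([OH:3])CC(N)=O` the carbon C7 carries a methyl group, a methylene group that leads on to the primary amide, the hydrogen H7 and the hydroxyl oxygen O3, which holds H3. The two hydrogens that leave are thus on neighbouring atoms. The products are the ketone `CC(=O)CC(N)=O` and dihydrogen, `[H][H]`. The amide group stands unchanged on both sides of the arrow.

What shape does the saddle point take? H7, C7, O3 and H3 are the reacting atoms, and at the transition state they form a ring of four atoms.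

Where do the structures come from? The saddle point and the minima on both sides of it were optimised at B3LYP-D3(BJ)/def2-SVP in the gas phase. The two other levels are single points on these structures. How high is the barrier, and how far does the number depend on the level that is named with it?

A convention is needed ahead of any energy: the level is B3LYP-D3(BJ)/def2-SVP in the gas phase and the energies are given in electronic energy, unless something else is named; a barrier is counted from the minimum at the reactant end of the path.

What does the change of level do to the barrier? For the one alternative, going from B3LYP-D3(BJ)/def2-SVP to M06-2X/def2-TZVP//B3LYP-D3(BJ)/def2-SVP, in electronic energy in the gas phase, raises the barrier, counted from the minimum at the reactant end of the path, by 4.1 kcal/mol. For the other, going from B3LYP-D3(BJ)/def2-SVP to ωB97M-V/def2-TZVP//B3LYP-D3(BJ)/def2-SVP, in electronic energy in the gas phase, raises the barrier, counted from the minimum at the reactant end of the path, by 2.5 kcal/mol.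

Now the barriers themselves, in the same order of levels. The loss of dihydrogen through the four-membered ring has an 83.0 kcal/mol barrier in electronic energy above the minimum at the reactant end of the path at B3LYP-D3(BJ)/def2-SVP in the gas phase. The first single point gives an 87.0 kcal/mol barrier in electronic energy above the minimum at the reactant end of the path at M06-2X/def2-TZVP//B3LYP-D3(BJ)/def2-SVP in the gas phase. The second single point yields an 85.5 kcal/mol barrier in electronic energy above the minimum at the reactant end of the path at ωB97M-V/def2-TZVP//B3LYP-D3(BJ)/def2-SVP in the gas phase.

What remains is the energy of ketone and dihydrogen against the alcohol. The optimisation itself comes with a reaction energy in electronic energy between the minima at the two ends of the path at B3LYP-D3(BJ)/def2-SVP in the gas phase that comes to 16.8 kcal/mol. Next stands a reaction energy in electronic energy between the minima at the two ends of the path at M06-2X/def2-TZVP//B3LYP-D3(BJ)/def2-SVP in the gas phase that comes to 20.8 kcal/mol. The third value is a reaction energy in electronic energy between the minima at the two ends of the path at ωB97M-V/def2-TZVP//B3LYP-D3(BJ)/def2-SVP in the gas phase that comes to 19.6 kcal/mol.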